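Which bonds have to be made and broken between the named atoms in `C[CH:6](C)[C@:2](C)(O)[CH:1]=O>>C[C:6](C)=[C:2](C)O.O=[CH2:1]`?

A carbon-hydrogen bond forms, a carbon-carbon bond breaks, a carbon-hydrogen bond breaks and a carbon-carbon single bond becomes a double bond: this pattern the step shares with the other members of its class, steps that start from one molecule, all from two public data sets, all recomputed at one level. The sorting looks at the changing bonds and at which of them share an atom, at nothing beyond in the molecule; the members hold up to 10 non-hydrogen atoms.

Let us take them by label, patiently. C1-H6 has to be made, C6-H6 and C2-C1 have to break, and C2-C6 rises to a double bond. The reactant is a single molecule, a branched open chain with an aldehyde group at one end. C1 is the aldehyde carbon: it bears its own hydrogen and a double bond to oxygen, and it is joined to C2. C2 is a stereocentre with four different neighbours: a hydroxyl group, a methyl group, C1 and C6. C6, bonded to C2, carries two methyl groups and the hydrogen H6. H6 starts three bonds away from C1, with C6 and C2 lying between them. At the saddle point, the reacting atoms C1, C2, C6 and H6 form a ring of four atoms. Two molecules come out of the one. One is an enol, whose new double bond joins C2, with its hydroxyl and methyl groups, to C6, with its two methyl groups. The other is formaldehyde, in which C1 now bears two hydrogens, the former H6 among them.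

Both barriers count from the minimum at the reactant end of the path, at B3LYP-D3(BJ)/def2-SVP, with geometries and harmonic frequencies of that level, as an ideal gas at 298.15 K and 1 atm; in this class one molecule passes through the saddle point. Zero-point energy, thermal enthalpy and entropy all change on the way up; the first two changes, and minus the temperature times the third, make the electronic barrier a free energy of activation. For this step the calculation gives 60.9 kcal/mol in electronic energy and 58.4 kcal/mol in free energy: its correction is -2.5 kcal/mol. Over 270 counted steps of the class: a median correction of -3.1 kcal/mol, -6.1 kcal/mol to -2.0 kcal/mol for four in five; this step's correction lies inside that range. With 3.1 kcal/mol taken off, the electronic barrier met the barrier in free energy within 3.0 kcal/mol in at least four of five counted steps; the same serves for a further step of the class. Here: 60.9 kcal/mol less 3.1 kcal/mol leaves 57.8 kcal/mol, against 58.4 kcal/mol computed: 0.6 kcal/mol apart, inside the margin.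

How often such an estimate holds was counted on some computed cases of the class; for further cases it may hold less often.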